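Bonds to make and break in `CC(=O)c1ccc([N:9]([SiH3:5])[C:2](C)=[O:3])cc1>>CC(=O)c1ccc(/[N:9]=[C:2](\C)[O:3][SiH3:5])cc1`: Si5-O3 forms and Si5-N9 breaks. The step drawn here, read from left to right, is a 1,3-shift of a silyl group from nitrogen to oxygen.

Start with the left side. N9 carries three substituents: the benzene ring, the silyl group through Si5, and the carbonyl carbon C2. That makes N9 the nitrogen of a tertiary amide. C2 is double-bonded to O3 and also bears a methyl group. Si5 bears three hydrogens and has N9 as its one neighbour beyond them. O3 is bonded to C2 alone on this side. No atom carries a formal charge on either side of the arrow.

The benzene ring is para-disubstituted. One ring carbon bears N9, and the carbon opposite bears an acetyl group, a ketone with its own methyl group and its own oxygen. That ketone has no labelled atom, and none of its bonds stands among the changes. The ring carbons and the methyl group on C2 are unlabelled too, and they keep their bonds as drawn.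

Four bonds change in this one step. Besides the two bonds at silicon, the link between nitrogen and oxygen is rewritten: N9-C2 rises to a double bond and C2-O3 drops to a single bond.

New in the product are the Si5-O3 bond and the N9-C2 double bond: O3 now bears C2 and Si5, and N9 bears the ring and C2 alone, which gives a silyl imidate.

In this class one molecule passes through the saddle point; level, geometries and harmonic frequencies: B3LYP-D3(BJ)/def2-SVP, gas phase; both barriers count from the reactant at its lowest located minimum. Vibrations keep half a quantum each even at absolute zero: the zero-point energy; its change on the way to the saddle point goes into the barrier. In electronic energy 11.6 kcal/mol, with zero-point energy 11.6 kcal/mol: this reaction's correction comes to 0.0 kcal/mol. Over 104 counted reactions of the class: a median of -0.5 kcal/mol, -0.8 kcal/mol to -0.3 kcal/mol for four in five. A margin of 0.3 kcal/mol around the electronic barrier less 0.5 kcal/mol took in at least four in five of these reactions: keep it for a further reaction. Here: 11.1 kcal/mol with the median correction, 11.6 kcal/mol by the calculation: 0.5 kcal/mol apart, outside the margin.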